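`FC(F)[C:4]#[N+:5][S-:9].CO[C:7]1=[CH:1]CCCC1=O>>CO[C@@:7]12C(=O)CCC[C@@H:1]1[C:4](C(F)F)=[N:5][S:9]2`

`C[C:4]#[N+:5][S-:9].CO[C:7]1=[CH:1]CCCC1=O>>CO[C@@:7]12C(=O)CCC[C@@H:1]1[C:4](C)=[N:5][S:9]2`

One class holds both reactions shown: taken from left to right as drawn, either one is a 1,3-dipolar cycloaddition of a nitrile sulfide to an alkene.

The difluoromethyl member and the methyl member differ at one place: C4 carries a difluoromethyl group in the one and a methyl group in the other. The left-hand side of each reaction holds two molecules. One is the nitrile sulfide, a chain of C4, N5 and S9 with a triple bond C4-N5, a positive formal charge on N5 and a negative formal charge on S9. The other, the same molecule in both members, is a six-membered cyclic ketone with a methoxy group. In it C1-C7 is a double bond, C7 carries the methoxy group and is bonded to the carbonyl carbon, and C1 carries a hydrogen. The right-hand side of each reaction is one molecule. It has two bonds that the left-hand side lacks: C4-C1 and S9-C7 form. C1-C7 drops to a single bond, and C4-N5, triple on the left, is drawn double on the right. No pair of atoms bonded on the left is parted on the right, and the formal charges on N5 and S9 are gone. The product holds a new five-membered ring fused to the six-membered one. Its atoms are C7, C1, C4, N5 and S9. The varied group is bonded directly to C4 on each side: on the left to the carbon of the nitrile sulfide, on the right to the ring carbon double-bonded to N5. It therefore sits on an atom whose bonds change.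

The reaction energies compared are electronic ones, for the gas phase; the same structures, those optimised at B3LYP-D3(BJ)/def2-SVP, are used at both levels; a difference of 1.0 kcal/mol or less is too close to call; above that, the lower reaction energy is the more negative or less positive one; both reaction energies are defined alike: the difference between the separate, relaxed molecules of the two sides, with the left-hand side subtracted. At B3LYP-D3(BJ)/def2-SVP the reaction energy of the difluoromethyl member is -48.2 kcal/mol and that of the methyl member -39.1 kcal/mol: the difluoromethyl member is lower in reaction energy by 9.1 kcal/mol. At ωB97M-V/def2-TZVP, -55.3 kcal/mol is computed as the reaction energy of the difluoromethyl member, -45.9 kcal/mol as that of the methyl member, so that the difluoromethyl member lies 9.4 kcal/mol lower. Subtracting the difluoromethyl member's reaction energy from the methyl member's gives the energy of a formal exchange: the methyl member's reaction forwards, the difluoromethyl member's backwards. The shifts from B3LYP-D3(BJ)/def2-SVP to ωB97M-V/def2-TZVP are -7.1 kcal/mol (the difluoromethyl member) and -6.8 kcal/mol (the methyl member): the difference goes from +9.1 kcal/mol to +9.4 kcal/mol, a change of 0.3 kcal/mol. From 621 reactions of this class 1,131 pairs were formed and counted: 0.5 kcal/mol is the median size of a difference's change, 7.4 kcal/mol that of a reaction energy's shift; in eight pairs out of ten the change is 1.1 kcal/mol or less; a lower member can be named at B3LYP-D3(BJ)/def2-SVP in 879 pairs: at ωB97M-V/def2-TZVP the same member is lower in 798, the other in none, and the call is too close in 81; this pair was itself counted. Given a further pair from this class, the difference at ωB97M-V/def2-TZVP can be put equal to the one at B3LYP-D3(BJ)/def2-SVP, a rule that is off by 1.1 kcal/mol or less eight times out of ten; the lower member stays the lower in 798 of 879 pairs that can be ranked; for a single reaction energy the median shift is 7.4 kcal/mol, two times the difference's 0.5 kcal/mol or more; agreement between the two settings is counted; the accuracy of either level is a separate matter. The rule, applied to this pair, misses by 0.3 kcal/mol, within the 1.1 kcal/mol allowed; and the difluoromethyl member keeps the lower reaction energy from B3LYP-D3(BJ)/def2-SVP to ωB97M-V/def2-TZVP.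

How often such an estimate holds was counted on some computed cases of the class; for further cases it may hold less often.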